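Which bonds change on the four paths that start from `N#C[C:5]1=[CH:7]C[CH:2]=[CH:3]1` and `C[C:4](C1CC1)=[S:1]`, how far have the new bonds come at each transition state, and how high is each barrier?

All four paths share these two starting structures and differ in how the two molecules join. The ring molecule is a diene with five atoms in its ring: its ends are C7 and C2, a methylene carbon stands between those ends, and a cyano group sits on C5, the ring atom bonded to C7. The other molecule carries a methyl and a cyclopropyl group on C4, the carbon of the C4-S1 double bond. Two bonds form on every path, one from C4 and one from S1, each to an end of the diene. In the same step C3-C5 rises to a double bond, while C2-C3, C5-C7 and C4-S1 each drop to a single bond.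

The fork lies in which end of the diene takes which atom. On one branch C2-C4 and C7-S1 form, as drawn in `N#C[C:5]1=[CH:7]C[CH:2]=[CH:3]1.C[C:4](C1CC1)=[S:1]>>C[C@@:4]1(C2CC2)[C@H:2]2C[C@H:7]([C:5](C#N)=[CH:3]2)[S:1]1`. Sulfur then stands on C7, beside C5. This branch holds the endo sulfur near inner substituent path, with product `C[C@:4]1(C2CC2)[S:1][C@@H:7]2C[C@H:2]1[CH:3]=[C:5]2C#N`, and the exo sulfur near inner substituent path, with product `C[C@@:4]1(C2CC2)[S:1][C@@H:7]2C[C@H:2]1[CH:3]=[C:5]2C#N`. On the other branch C7-C4 and C2-S1 form, as drawn in `N#C[C:5]1=[CH:7]C[CH:2]=[CH:3]1.C[C:4](C1CC1)=[S:1]>>C[C@:4]1(C2CC2)[C@@H:7]2C[C@@H:2]([CH:3]=[C:5]2C#N)[S:1]1`. Sulfur then stands on C2. This branch holds the endo sulfur opposite inner substituent path, with product `C[C@@]1(C2CC2)S[C@@H]2C=C(C#N)[C@H]1C2`, and the exo sulfur opposite inner substituent path, with product `C[C@@]1(C2CC2)S[C@H]2C=C(C#N)[C@@H]1C2`. Within each branch the same bonds form, and the two paths go by the names endo and exo. At every transition state the reacting atoms form a ring of six atoms.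

How far apart are the reacting atoms on each path, and how far have the new bonds come? Bond orders are Wiberg bond orders in the IAO basis, at B3LYP-D3(BJ)/def2-SVP. The optimised structure of the endo near path has lengths of 2.29 Å for C2-C4 and 2.43 Å for C7-S1 at the transition state of the endo sulfur near inner substituent path. Here C2-C4 has made 36% of its change in bond order, and C7-S1 has made 41% of its change in bond order. Its exo counterpart shows lengths of 2.28 Å for C2-C4 and 2.43 Å for C7-S1 at the transition state of the exo sulfur near inner substituent path. Here C2-C4 has made 36% of its change in bond order, and C7-S1 has made 41% of its change in bond order.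

Turning to the other branch, the endo opposite path has lengths of 2.21 Å for C7-C4 and 2.53 Å for C2-S1 at the transition state of the endo sulfur opposite inner substituent path. Here C7-C4 has made 40% of its change in bond order, and C2-S1 has made 34% of its change in bond order. Its exo counterpart shows lengths of 2.21 Å for C7-C4 and 2.53 Å for C2-S1 at the transition state of the exo sulfur opposite inner substituent path. Here C7-C4 has made 40% of its change in bond order, and C2-S1 has made 35% of its change in bond order.

How high are the four barriers? Here the level is ωB97M-V/def2-TZVP//B3LYP-D3(BJ)/def2-SVP in the gas phase, energies are told in electronic energy and a barrier is measured from the separated molecules, save where something else is named. The calculation places them as follows, in rising order of the barrier in electronic energy above the separated molecules at ωB97M-V/def2-TZVP//B3LYP-D3(BJ)/def2-SVP in the gas phase: the endo sulfur opposite inner substituent path, 11.2 kcal/mol, and the endo sulfur near inner substituent path, 11.4 kcal/mol, and the exo sulfur opposite inner substituent path, 11.5 kcal/mol, and the exo sulfur near inner substituent path, 11.7 kcal/mol, about the same. For the two endo paths, the barrier in electronic energy above the separated molecules at ωB97M-V/def2-TZVP//B3LYP-D3(BJ)/def2-SVP in the gas phase of the endo sulfur opposite inner substituent path and that of the endo sulfur near inner substituent path lie 0.2 kcal/mol apart, which counts as about the same. On that pair, the endo sulfur opposite inner substituent path and the endo sulfur near inner substituent path lie too close to name a winner. Across the four paths the computed barriers span a range of 0.5 kcal/mol between the lowest and the highest value of the barrier in electronic energy above the separated molecules at ωB97M-V/def2-TZVP//B3LYP-D3(BJ)/def2-SVP in the gas phase in the series.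

Where along the reaction do the transition states stand? The transition state is early in all four paths.

What remains is the energy of the product sides. The endo near path comes to a reaction energy on the endo sulfur near inner substituent path of -25.7 kcal/mol in electronic energy between the separate, relaxed molecules of the two sides at ωB97M-V/def2-TZVP//B3LYP-D3(BJ)/def2-SVP in the gas phase. Next comes a reaction energy on the exo sulfur near inner substituent path of -25.1 kcal/mol in electronic energy between the separate, relaxed molecules of the two sides at ωB97M-V/def2-TZVP//B3LYP-D3(BJ)/def2-SVP in the gas phase. On the other branch stands a reaction energy on the endo sulfur opposite inner substituent path of -26.8 kcal/mol in electronic energy between the separate, relaxed molecules of the two sides at ωB97M-V/def2-TZVP//B3LYP-D3(BJ)/def2-SVP in the gas phase. Beside it stands a reaction energy on the exo sulfur opposite inner substituent path of -26.1 kcal/mol in electronic energy between the separate, relaxed molecules of the two sides at ωB97M-V/def2-TZVP//B3LYP-D3(BJ)/def2-SVP in the gas phase.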